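The trifluoromethyl member: `C[C:2]1(C)[CH:8]=[CH:9][CH:6]=[C:7](C(F)(F)F)[S:5]1>>C[C:2](C)=[CH:8]/[CH:9]=[CH:6]\[C:7](C(F)(F)F)=[S:5]`. The ethoxy member: `CCO[C:7]1=[CH:6][CH:9]=[CH:8][C:2](C)(C)[S:5]1>>CCO[C:7](/[CH:6]=[CH:9]\[CH:8]=[C:2](C)C)=[S:5]`. One class holds both reactions shown: taken from left to right as drawn, either one is a six-electron ring opening of a 2H-thiopyran, in which the bond from sulfur to the saturated ring carbon breaks, to an open-chain thiocarbonyl compound with a cis middle double bond.

One group is changed between the two: C7 carries a trifluoromethyl group in the trifluoromethyl member and an ethoxy group in the ethoxy member. The left-hand side of each reaction is a six-membered ring with one sulfur atom in it. The right-hand side of each is an open chain in which C7 carries a doubly bonded sulfur. The bond changes are the same in both members. S5-C2 breaks, and the ring is gone. S5-C7 rises to a double bond. C2-C8 rises to a double bond, and C9-C6 does too. C8-C9 drops to a single bond, and so does C6-C7. No two atoms become bonded that were unbonded on the left-hand side. The changed group sits on C7 on both sides, directly on an atom whose bonds change: S5-C7 and C6-C7 meet there. S5-C2 does not touch C7, but C7 is next to S5, the sulfur end of that bond. In the ethoxy member the group is joined to C7 through its oxygen atom, in the trifluoromethyl member through its carbon atom.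

Lower means further towards the negative; at 1.0 kcal/mol or less apart, two reaction energies are too close to call; neither the kind of energy nor the medium changes: each number is an electronic reaction energy in the gas phase; the four numbers rest on the structures optimised at B3LYP-D3(BJ)/def2-SVP; right-hand side less left-hand side, taken between the reactant and the product, each at its lowest located minimum: that is either member's reaction energy. Taken at B3LYP/def2-SVP, the reaction energy is 12.9 kcal/mol in the trifluoromethyl member's case and -5.0 kcal/mol in the ethoxy member's, so that the ethoxy member lies 17.9 kcal/mol lower. The reaction energies at B3LYP-D3(BJ)/def2-SVP are 16.9 kcal/mol (the trifluoromethyl member) and -1.3 kcal/mol (the ethoxy member); the two differ by 18.2 kcal/mol, with the ethoxy member the lower. Run the ethoxy member's reaction forwards and the trifluoromethyl member's backwards, on paper: the energy of that exchange is the ethoxy member's reaction energy less the trifluoromethyl member's. The trifluoromethyl member's reaction energy shifts by +4.0 kcal/mol between B3LYP/def2-SVP and B3LYP-D3(BJ)/def2-SVP; the ethoxy member's shifts by +3.7 kcal/mol; the difference was -17.9 kcal/mol and becomes -18.2 kcal/mol: a change of 0.3 kcal/mol. For 263 counted pairs from 242 reactions of the class, the median sizes are 3.0 kcal/mol for the shift of a reaction energy and 0.3 kcal/mol for the change of a difference; in eight pairs out of ten the change stays at 1.5 kcal/mol or less; for the 220 pairs that can be ranked at B3LYP/def2-SVP, the ranking at B3LYP-D3(BJ)/def2-SVP is the same in 215, reversed in none and too close to call in 5; this pair was itself counted for the class. Given a further pair from this class, the difference at B3LYP/def2-SVP serves as the estimate at B3LYP-D3(BJ)/def2-SVP, to within 1.5 kcal/mol eight times out of ten; the lower member stays the lower in 215 of 220 pairs that can be ranked; for a single reaction energy the median shift is 3.0 kcal/mol: at least twice a difference's 0.3 kcal/mol; agreement between the two settings is counted; the accuracy of either level is a separate matter. This pair: a change of 0.3 kcal/mol in the difference, within the 1.5 kcal/mol that covers eight pairs in ten; the ranking is the same both times: the ethoxy member lies lower at B3LYP/def2-SVP and at B3LYP-D3(BJ)/def2-SVP.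

How often such an estimate holds was counted on some computed cases of the class; for further cases it may hold less often.

The reaction energies are better taken from ωB97M-V/def2-TZVP, which on the same geometries gives +24.7 kcal/mol for the trifluoromethyl member and +5.5 kcal/mol for the ethoxy member. In electronic energy the step for the ethoxy member is therefore uphill, not downhill.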